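At the reactant end of the path, before any bond has started to change, all the heavy atoms of the step belong to one bicyclic molecule, a lactone. The step as drawn is `CS[C:4]1=[CH:11][C@@H:5]2[C:3](=O)[O:10][C@H:7]1[CH:2]=[C:9]2c1ccccc1>>O=[C:3]=[O:10].CS[c:4]1[cH:7][cH:2][c:9](-c2ccccc2)[cH:5][cH:11]1`. As drawn, from left to right, this step is a retro-Diels-Alder loss of carbon dioxide from the bicyclic adduct of a 2-pyrone and an alkyne. In the reactant `CS[C:4]1=[CH:11][C@@H:5]2[C:3](=O)[O:10][C@H:7]1[CH:2]=[C:9]2c1ccccc1`, C5 and C7 are the bridgeheads of the bicyclic frame, and each carries one hydrogen. Three bridges of two atoms run between them. One bridge is the lactone unit: C3, which carries the carbonyl oxygen, is bonded to C5, O10 is bonded to C7, and C3-O10 joins the two. A second bridge consists of C11 and C4, joined by the double bond C4-C11: C11 is bonded to C5 and carries a hydrogen, while C4 is bonded to C7 and carries the methylthio group through its sulfur atom. The remaining bridge consists of C9 and C2, joined by the double bond C2-C9: C9 is bonded to C5 and carries the phenyl group, while C2 is bonded to C7 and carries a hydrogen. The phenyl-bearing C9 is thus a neighbour of C5, the bridgehead that holds the carbonyl carbon, and the sulfur-bearing C4 is a neighbour of C7, the bridgehead that holds the ring oxygen. Counted over the carbon bridges alone, C5, C11, C4, C7, C2 and C9 make a six-membered ring, with C4 and C9 opposite each other. Two bonds break, C5-C3 and C7-O10, and they share no atom: they lie at the two ends of the lactone bridge. No bond forms between atoms that were apart. C3 and O10 leave with the carbonyl oxygen as carbon dioxide, `O=[C:3]=[O:10]`, and C3-O10 rises to a double bond. The six carbon atoms of the ring stay bonded in the same sequence and become the benzene ring of `CS[c:4]1[cH:7][cH:2][c:9](-c2ccccc2)[cH:5][cH:11]1`, where C4 keeps the methylthio group and C9 keeps the phenyl group, para to each other. C5 and C7, the two stereocentres of the reactant as drawn, end as ring carbons with one hydrogen each, and the product has no stereocentre. Counted from the minimum at the reactant end of the path, the energies are electronic, at B3LYP-D3(BJ)/def2-SVP in the gas phase; how far a bond has come is measured by the share made of its change in Wiberg bond order from end to end of the path. The barrier comes to 13.7 kcal/mol, the reaction energy to -52.0 kcal/mol. The saddle point has C5-C3 at 1.71 Å (bond order 0.68) and C7-O10 at 1.94 Å (bond order 0.45). 37%: so far, on the mean, the two breaking bonds have come at the saddle point; over 372 steps of the class, computed alike, the median is 39%, and the middle eight tenths run from 36% to 41%: this step lies at the lower edge of that span, within a point of its end. Of these steps the half with a reaction energy of -53.4 kcal/mol or under has its saddle points at a median of 39%, the other half at 39%: within a point of each other: in this class the two halves do not part; this step is of the less downhill half. From class to class: of the 167 classes computed alike, the third whose median reaction energies are the most downhill (-107.9 kcal/mol to -35.0 kcal/mol) has its classes' saddle points at a median of 26%, the middle third 39%, the third at the uphill end (-7.8 kcal/mol to +38.4 kcal/mol) 51%; this step's class, at -53.4 kcal/mol, is of the first third; for related steps textbooks know this direction, the more downhill the earlier the saddle point, as the Hammond postulate. Over the steps of this step's class the bond in C5-C3's place is the further along at the saddle point in 0 of every 100, the one in C7-O10's place in 83; in 17 the two are level or no call can be made; in this step C7-O10 is the further along. Eight of ten or more of the steps of this step's class keep within 3 points of its median; allow for as much on a next step of the class.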